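Which bonds have to be made and broken in this step, and what do its two sides look like? Here it is: `C[C:3]#[N+:8][N-:4][C:5](CC#N)=[CH2:6]>>C[C:3]1=[N:8][N:4]=[C:5](CC#N)[CH2:6]1`. As drawn, from left to right, this step is a 1,5-electrocyclisation of an N-vinyl nitrile imine. What is new on the product side? One bond, C3-C6. Is anything lost outright? No pair of atoms joined in the reactant comes apart; what you see are changes of drawn order. C3-N8 is a triple bond on the left and a double bond on the right. C5-C6 drops to a single bond, and N4-C5 rises to a double bond. Now the molecules. On the left you have an open chain with two formal charges, plus on N8 and minus on N4. On the right you have a neutral ring of five atoms: C3, N8, N4, C5 and C6. And what sits at the reacting ends? C3 bears a methyl group, C6 is a methylene end with two hydrogens, and C5, its neighbour, bears the cyanomethyl group. The class is one in which one molecule becomes another; a single level serves throughout, B3LYP-D3(BJ)/def2-SVP in the gas phase, for geometries and harmonic frequencies too; for both reaction energies the reactant side's energy is taken off the product side's: a difference between the reactant and the product, each at its lowest located minimum. In electronic energy the reaction energy is -37.3 kcal/mol, with zero-point energy -35.9 kcal/mol: this step's correction comes to +1.4 kcal/mol. The correction is a change in zero-point energy, the energy that every vibration keeps even at absolute zero: as many molecules leave as entered, and what changes is how stiff the vibrations are. For the 14,077 computed steps of whatever class in which one molecule becomes another, the largest with 26 non-hydrogen atoms, the corrections have their median at 0.0 kcal/mol; -0.9 kcal/mol to +1.8 kcal/mol holds four in five; so a step of no known class is estimated by its electronic reaction energy unchanged, with 1.8 kcal/mol as the margin. Narrowed to this class (133 counted steps) the median correction is +1.5 kcal/mol and four in five fall between +1.2 kcal/mol and +1.7 kcal/mol; this step's own correction lies inside that range. With the class known, add 1.5 kcal/mol to a further step's electronic reaction energy to get the one with zero-point energy, with a margin of 0.3 kcal/mol, as far as that range reaches from the median; it is the correction's spread that the margin measures: how accurate the reaction energy is at this level is another matter. Worked on this step, the rule by the count of molecules keeps -37.3 kcal/mol; computed: -35.9 kcal/mol; 1.4 kcal/mol apart, inside the count's margin of 1.8 kcal/mol. The class's rule on this step: -37.3 kcal/mol plus 1.5 kcal/mol gives -35.8 kcal/mol, 0.1 kcal/mol from the computed -35.9 kcal/mol, inside the class's margin of 0.3 kcal/mol; the nearer estimate is the class's. On the same geometries the more reliable ωB97M-V/def2-TZVP gives this step an electronic reaction energy of -47.9 kcal/mol.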